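I start with the groups next to the metal, and this is the step: `CC1=N[C@]1(/N=N/c1cccc(C)c1)[C:6](C)=[O:5].[RuH:3]<-1<-2<-3<-4<-5<-6([N](S(=O)(=O)c7ccc(C)cc7)CC[NH2:4]6)<-[cH]6[cH]1[c]2([cH]5[cH]3[c]46C(C)C)C>>CC1=N[C@]1(/N=N/c1cccc(C)c1)[C@H:6](C)[OH:5].[Ru:3]<-1<-2<-3<-4<-56([N](CC[NH:4]6)S(c6ccc(cc6)C)(=O)=O)<-[cH]6[cH]5[c]4(C)[cH]3[cH]1[c]26C(C)C`. The ligands on Ru3 at the start include cymene and a tosylated ethylenediamine. Ru3 also carries the hydride H3, and N4 carries the proton H4. I look at the partner next. It is a ketone, with C6 as the carbonyl carbon and O5 as its oxygen. C6 bears a methyl group and sits on an azirine ring. That ring carbon also carries an azo group, which ends in a tolyl ring. The other ring carbon bears a methyl group. The step is the reduction of a carbonyl group by a ruthenium hydride and the amine bound beside it. In the drawing C6-H3 and O5-H4 form while Ru3-H3 and N4-H4 break. This is one step of the cycle, from a complex taken as formed. The two drawn molecules lie together as one complex at the start and at the end. In the end drawing, C6 is a stereocentre bearing an alcohol group. The energies and geometries were obtained with a neural network potential named OrbMol v2. I take the forecast first, then the calculation.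

The forecaster saw the drawing, the kind of step, the method and a note on the starting form, and no number. The forecaster judged the hydride a good donor, fed by the electron-rich arene ring and the sulfonamide nitrogen, with the tosyl group tempering this a little. It reasoned that the metal made the N4 proton acidic, and that the pair delivered hydride to C6 and proton to O5 along one cyclic path, with the ketone staying off the metal. It expected a concerted but asynchronous step, the hydride running ahead and the proton still shared between N4 and O5. It judged the carbonyl unusually electrophilic, its carbon attached to a strained azirine ring carrying an electron-withdrawing azo group, and reasoned that this made the barrier lower and the saddle point earlier than for an ordinary aryl ketone. It allowed that crowding at the quaternary ring carbon beside C6 raised the barrier somewhat, and it assumed a hydrogen-bonded start with no separation penalty to pay. For the energy change, it weighed the cost of losing the carbonyl double bond and forming the unsaturated metal amide against the gain from reducing an activated ketone and the new hydrogen bond from the alcohol to the amide nitrogen, and it judged the step slightly downhill. It reasoned that an early saddle point left C6-H3 long and Ru3-H3 stretched only a little, as metal-hydrogen bonds changed little until the hydride had largely moved.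

Now the calculation. OrbMol v2 was fitted to ωB97M-V/def2-TZVPD, and a small network taught at this level on like steps corrected the electronic energies. I take the energies first. Gas-phase electronic energy is meant, counted from the first minimum. The calculation shows an activation barrier of 19.2 kcal/mol. One arrangement and conformer of the partners was followed, and a lower one may exist. On the barrier the forecaster said 9.0 kcal/mol, which is 10.2 kcal/mol too low. Counted from the start, the final form is 4.5 kcal/mol higher. The guess of -1.0 kcal/mol for end minus start ended up 5.5 kcal/mol too low. Electronic energies hold no zero-point energy, while a hydrogen moves in this step. I turn to the hydride. C6-H3 stands at 1.25 Å at the saddle, and Ru3-H3 is 1.94 Å at the saddle. The guess for C6-H3 in the transition structure, 1.60 Å, proved 0.35 Å too long. The guess for Ru3-H3 at the saddle point, 1.70 Å, came out 0.24 Å too short. Then I follow the proton. N4-H4 is 1.15 Å at the saddle point, and O5-H4 is 1.35 Å in the transition state. At the transition state the hydride lies nearer to carbon than to the metal but still bridges both, and the proton is on the move. The angle Ru3-H3-C6 measures 149° in the transition state, and the angle N4-H4-O5 is 165° in the transition state. O5-C6 is 1.32 Å at the saddle, and Ru3-N4 is 2.09 Å at the transition state. No bond lengths are given for the start and the end, as too few were checked. A stop on the way, at an ion pair in which only the hydride has moved, is not ruled out by this method, and it would mean a second saddle point.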